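Where on its path does the saddle point of `[CH:9]#[N+:7][O-:5].FC(F)(F)[N:6]=[CH2:3]>>FC(F)(F)[N:6]1[CH:9]=[N:7][O:5][CH2:3]1` lie, and where does that place it among the steps of its class?

Start with the bonds. Two have to be made, C9-N6 and O5-C3, and the multiple bonds C9-N7 and N6-C3 each have to give up one unit of order. As drawn, from left to right, this step is a 1,3-dipolar cycloaddition of a nitrile oxide to an imine.

Now take the partners one at a time. The nitrile oxide `[CH:9]#[N+:7][O-:5]` is a chain of three heavy atoms: C9, N7 and O5. C9 carries one hydrogen and is joined to N7 by a triple bond. N7 bears the formal positive charge and O5 the formal negative one. That hydrogen is the only substituent on this partner.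

The imine `[CH2:3]=[N:6]C(F)(F)F` has a double bond between N6 and C3. C3 is a methylene end with two hydrogens. N6 carries the trifluoromethyl group, which puts three fluorines on the carbon right next to a reacting atom. Those are all the groups at the reacting atoms: hydrogens on the two carbons and one trifluoromethyl group on the nitrogen.

Next, pair up the ends. The carbon end of the nitrile oxide, C9, meets the nitrogen of the imine, N6. The oxygen end, O5, meets the methylene end, C3. At the saddle point these reacting atoms form a ring of five atoms.

As drawn, C9-N7 drops from a triple to a double bond and N6-C3 drops to a single bond. The formal charges are gone in the product `FC(F)(F)[N:6]1[CH:9]=[N:7][O:5][CH2:3]1`. Its ring has five members, running from N6 through C9, N7, O5 and C3 back to N6. C9 keeps its hydrogen and stands between N6 and N7. C3 keeps its two hydrogens and stands between O5 and N6. N6 bears the trifluoromethyl group outside the ring.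

How far a bond has come means the share that it has made of its change in Wiberg bond order between the path's two ends; energies are electronic, at B3LYP-D3(BJ)/def2-SVP, in the gas phase, counted from the complex of the two partners. 14.8 kcal/mol up to the saddle point, -33.7 kcal/mol from end to end of the path. At the saddle point C9-N6 measures 2.08 Å (bond order 0.32) and O5-C3 measures 2.21 Å (bond order 0.28). On the mean the two forming bonds have come 28% of their way at the saddle point; the 35 steps of its class computed alike show a median of 24%, eight of ten between 20% and 27%: this step lies at the upper edge of that span, within a point of its end. Of these steps the half with a reaction energy of -33.2 kcal/mol or under has its saddle points at a median of 23%, the other half at 25%: in this class the bonds have come less far at the saddle points of the more downhill steps; this step is of the more downhill half. Its class beside two others computed alike, in the order of their median reaction energies; each gives that median and the median of how far the bonds have come at the saddle points: 169 steps of the kind a retro-Diels-Alder loss of carbon dioxide from the bicyclic adduct of a 2-pyrone and an alkyne: -53.1 kcal/mol, 39%; this step's own class, 35 steps: -33.2 kcal/mol, 24%; 182 steps of the kind a loss of carbon monoxide from a pyrrole-2,3-dione to an imidoylketene: +37.8 kcal/mol, 74%. On a next step of this step's class allow for 4 points to either side of the class's median: eight of ten or more of its steps lie within that; less far the more downhill that next step is. At the more reliable ωB97M-V/def2-TZVP the median reaction energy for the loss of carbon monoxide from a pyrrole-2,3-dione to an imidoylketene would be about +29 kcal/mol in place of +37.8 kcal/mol.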